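The five-membered ring of `O=[S:2]1(=O)[CH2:1][CH:7]=[CH:3][C@H:5]1c1ccccn1` is built from a sulfonyl sulfur, S2, and four carbons, C1, C7, C3 and C5. S2 carries two oxygens, each doubly bonded, and its two ring bonds go to C1 and C5. C1 is a methylene carbon with two hydrogens. C5 carries one hydrogen and a pyridine ring, attached through the pyridine carbon next to the ring nitrogen, and it is a stereocentre as drawn. C7 and C3, each with one hydrogen, share the only double bond of the five-membered ring; C7 is the neighbour of C1, and C3 is the neighbour of C5. The whole step reads `O=[S:2]1(=O)[CH2:1][CH:7]=[CH:3][C@H:5]1c1ccccn1>>O=[S:2]=O.c1ccc(/[CH:5]=[CH:3]/[CH:7]=[CH2:1])nc1`. The step drawn here, read from left to right, is a cheletropic loss of sulfur dioxide from a 3-sulfolene to a diene.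

One molecule enters the step and two leave it. Two bonds break, C1-S2 and C5-S2, and these are the two bonds that tie S2 to the carbon framework. S2 departs with both of its oxygens as `O=S=O`. The pyridine ring stays attached to C5, and none of its own bonds is on the list of changes. The four former ring carbons remain joined as an open chain in the order C1, C7, C3, C5. C1-C7 rises to a double bond. C3-C5 rises to a double bond. C7-C3 drops to a single bond. In the diene `[CH2:1]=[CH:7]/[CH:3]=[CH:5]/c1ccccn1`, C1 is now a terminal methylene carbon, and C5, the stereocentre of the reactant, is an alkene carbon bearing one hydrogen and the pyridine ring, which stands trans to C7 across C3-C5 as drawn.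

Both barriers are electronic energies in the gas phase, counted from the reactant at its lowest located minimum, on geometries from B3LYP-D3(BJ)/def2-SVP. 15.4 kcal/mol at B3LYP-D3(BJ)/def2-SVP, 28.9 kcal/mol at ωB97M-V/def2-TZVP: this step's barrier moves by +13.5 kcal/mol between the two. Eight of ten of the 477 steps of its class computed alike show a move between +13.2 kcal/mol and +15.4 kcal/mol, with a median of +14.2 kcal/mol: this step lies inside that span. Add the class's median to a barrier at B3LYP-D3(BJ)/def2-SVP: in eight of ten or more of these steps the sum lay within 1.2 kcal/mol of the barrier at ωB97M-V/def2-TZVP; on a next step of the class allow for as much. For this step too the sum came within the allowance: 29.6 kcal/mol, 0.7 kcal/mol from its barrier at ωB97M-V/def2-TZVP.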